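What stands on the page? The reaction as drawn is `COC[S@@:5]([CH2:2][CH:7]=[CH2:3])=[O:9]>>COC[S:5][O:9][CH2:3][CH:7]=[CH2:2]`. On the left, S5 carries three groups: the oxygen O9, drawn doubly bonded, a methoxymethyl group, and an allyl chain joined through its methylene carbon C2. Next to C2 stands C7, and C7 is doubly bonded to the terminal carbon C3. On the right, O9 sits between S5 and C3, and the methoxymethyl group is still on S5. Reading the two sides against each other, C3-O9 forms and C2-S5 breaks. C7-C2 rises to a double bond, while C3-C7 and S5-O9 each drop to a single bond. The step drawn here, read from left to right, is a [2,3]-sigmatropic rearrangement of an allylic sulfoxide or selenoxide (the Mislow-Evans type). At the transition state, the reacting atoms form a ring of five atoms.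

Three things have to be known. How high is the barrier of this step? From which point is it counted? Does the number stay put when the energy is taken at another level on the same geometries?

To count anything, the terms of the count must be fixed: the level is ωB97M-V/def2-TZVP//B3LYP-D3(BJ)/def2-SVP in the gas phase, the energies are given in electronic energy and a barrier is counted from the reactant at its lowest located minimum, unless something else is named. For this saddle point the calculation finds a 27.9 kcal/mol barrier in electronic energy above the reactant at its lowest located minimum at ωB97M-V/def2-TZVP//B3LYP-D3(BJ)/def2-SVP in the gas phase.

Now the starting point. The path from the saddle point ends on the reactant side at a minimum, and that minimum is a starting point of its own. Counted from there, the same saddle point has a 26.6 kcal/mol barrier in electronic energy above the minimum at the reactant end of the path at ωB97M-V/def2-TZVP//B3LYP-D3(BJ)/def2-SVP in the gas phase.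

Next, what does the choice of level do to the figure? The geometries can stay fixed while the energy is taken anew. On the geometries optimised at B3LYP-D3(BJ)/def2-SVP, the saddle point's and those of the minima on both sides, the barrier in electronic energy above the reactant at its lowest located minimum in the gas phase comes to 15.3 kcal/mol at B3LYP-D3(BJ)/def2-SVP, 17.0 kcal/mol at B3LYP-D3(BJ)/6-31G(d), 21.9 kcal/mol at M06-2X/6-31G(d), 28.8 kcal/mol at ωB97X-D/def2-TZVP and 27.9 kcal/mol at ωB97M-V/def2-TZVP.

How large is each shift against the level that produced the geometries? For the first comparison, in electronic energy in the gas phase, the change from B3LYP-D3(BJ)/def2-SVP to B3LYP-D3(BJ)/6-31G(d)//B3LYP-D3(BJ)/def2-SVP raises the barrier, counted from the reactant at its lowest located minimum, by 1.7 kcal/mol. For the second, in electronic energy in the gas phase, the change from B3LYP-D3(BJ)/def2-SVP to M06-2X/6-31G(d)//B3LYP-D3(BJ)/def2-SVP raises the barrier, counted from the reactant at its lowest located minimum, by 6.6 kcal/mol. For the third, in electronic energy in the gas phase, the change from B3LYP-D3(BJ)/def2-SVP to ωB97X-D/def2-TZVP//B3LYP-D3(BJ)/def2-SVP raises the barrier, counted from the reactant at its lowest located minimum, by 13.5 kcal/mol.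

Where does the step lead? It ends at `[CH2:2]=[CH:7][CH2:3][O:9][S:5]COC`, in which the allyl chain is held on O9 through C3. The path shows a -12.3 kcal/mol reaction energy in electronic energy between the minima at the two ends of the path at B3LYP-D3(BJ)/def2-SVP in the gas phase. The path has a -2.4 kcal/mol reaction energy in electronic energy between the minima at the two ends of the path at ωB97M-V/def2-TZVP//B3LYP-D3(BJ)/def2-SVP in the gas phase. By experiment, the equilibrium between an allylic sulfoxide and its sulfenate usually lies on the side of the sulfoxide.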